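Start from the drawing: `COC(=O)c1ccc([C:1]#[N+:3][CH-:9]/[CH:2]=[CH:5]/C)cc1>>COC(=O)c1ccc([C:1]2=[N:3][CH:9]=[CH:2][C@H:5]2C)cc1`. On the left, C1 carries a benzene ring with an ester group at the para position, and it is triply bonded to N3, which bears the formal positive charge. N3 is joined to C9, which bears the formal negative charge and one hydrogen. C9 is joined to C2, and C2 is double-bonded to C5, which holds the methyl group and one hydrogen. The product on the right has a five-membered ring and carries no formal charges.

The step drawn here, read from left to right, is a 1,5-electrocyclisation of a C-vinyl nitrile ylide. Reading the two sides against each other, C1-C5 forms, C9-C2 rises to a double bond, C2-C5 drops to a single bond, and C1-N3 drops to a double bond. C9-N3 is drawn single on both sides, so the drawing alone leaves it open.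

What has to be known next? Does the path stop at an intermediate between these two structures? The path has a single stage. How close are C1 and C5 at the transition state? The optimised structure has a C1-C5 distance of 2.44 Å at the transition state, set against a C1-C5 distance of 1.52 Å at the product end of the path. The saddle point is early.

That leaves the question of what each bond has done by this point. By bond order is meant the Wiberg bond order in the IAO basis, by charge the IAO charge, at B3LYP-D3(BJ)/def2-SVP. C1-C5 has made 25% of its change in bond order at the transition state, with C1-C5 with a bond order of 0.31. Around the ring, the calculation has C9-C2 with a bond order of 1.34, C2-C5 with a bond order of 1.54 and C1-N3 with a bond order of 1.82. The open case from the drawing stands as C9-N3 with a bond order of 1.41.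

Does either end of the new bond pick up charge on the way? One end carries -0.03 e on C1 at the reactant end of the path and 0.01 e on C1 at the transition state. The other end carries -0.13 e on C5 at the reactant end of the path and -0.14 e on C5 at the transition state.

How high is the climb? Energies are given in free energy (harmonic, 1 atm) at ωB97M-V/def2-TZVP//B3LYP-D3(BJ)/def2-SVP in the gas phase and a barrier is counted from the minimum at the reactant end of the path, unless something else is named. The calculation puts the step at a 10.0 kcal/mol barrier in free energy (harmonic, 1 atm) above the minimum at the reactant end of the path at ωB97M-V/def2-TZVP//B3LYP-D3(BJ)/def2-SVP in the gas phase. Does the choice of medium move the barrier? The barrier, counted from the reactant at its lowest located minimum, moves by 0.3 kcal/mol on the way from the gas phase into the SMD (solvation model based on density) continuum model of acetonitrile, at B3LYP-D3(BJ)/def2-SVP, in electronic energy: the two values count as about the same. Where, finally, does the step end? It closes with a reaction energy that comes to -44.6 kcal/mol in free energy (harmonic, 1 atm) between the minima at the two ends of the path at ωB97M-V/def2-TZVP//B3LYP-D3(BJ)/def2-SVP in the gas phase.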